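Exam question: which bonds change in `F/[CH:9]=[CH:5]/[CH2:8][Si:4](F)(F)F>>F[C@H:9]([CH:5]=[CH2:8])[Si:4](F)(F)F`, and how high is the barrier of this step? The step drawn here, read from left to right, is a 1,3-silyl shift of an allylsilane. The bond Si4-C9 forms and the bond Si4-C8 breaks, which makes one bond gained and one bond lost at the same silicon atom. C8-C5 rises to a double bond and C5-C9 drops to a single bond. C5 lies between the two carbons that exchange the silicon, and it is bonded to silicon in neither structure. No bond to hydrogen or to fluorine changes.

The reactant `F/[CH:9]=[CH:5]/[CH2:8][Si:4](F)(F)F` is a chain of three carbons, C9, C5 and C8, with Si4 on the C8 end. C9 carries one fluorine and one hydrogen and is joined to C5 by a double bond. C5 carries one hydrogen. C8 is a methylene end, bonded to C5 and to Si4. Si4 carries three fluorines, and these stay on it in the product, where it again has four bonds. The double bond is drawn trans, with the fluorine on C9 opposite to C8.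

New in the product `[CH2:8]=[CH:5][C@@H:9](F)[Si:4](F)(F)F` is a vinyl group made of C5 and C8, with C8 as its methylene end, now free of silicon. C9 now bears four different substituents: hydrogen, fluorine, Si4 and C5. This makes C9 a stereocentre, drawn with one defined configuration.

Both barriers count from the reactant at its lowest located minimum, at B3LYP-D3(BJ)/def2-SVP in the gas phase, with geometries and harmonic frequencies of that level; in this class one molecule passes through the saddle point. The energy that vibrations keep at absolute zero, the zero-point energy, differs between starting point and saddle point: that difference is added. A correction of -1.0 kcal/mol leads from 53.6 kcal/mol in electronic energy to 52.6 kcal/mol with zero-point energy. Over 145 counted reactions of the class: a median of -1.1 kcal/mol, -1.3 kcal/mol to -0.9 kcal/mol for four in five. A margin of 0.2 kcal/mol around the electronic barrier less 1.1 kcal/mol took in at least four in five of these reactions: keep it for a further reaction. What the median correction gives here, 52.5 kcal/mol, misses the computed 52.6 kcal/mol by 0.1 kcal/mol: inside the margin.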